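For the step `O=[S@:8](C1CCCC1)[O:3][CH2:5][CH:4]=[CH2:1]>>O=[S@@:8](C1CCCC1)([CH2:1][CH:4]=[CH2:5])=[O:3]`, which bonds are new on the product side, which are gone, and what sits at the reacting atoms? In the reactant `O=[S@:8](C1CCCC1)[O:3][CH2:5][CH:4]=[CH2:1]`, S8 carries a doubly bonded oxygen, a cyclopentyl ring and the singly bonded oxygen O3, and O3 carries the allyl chain through C5. In the product `O=[S@@:8](C1CCCC1)([CH2:1][CH:4]=[CH2:5])=[O:3]`, S8 carries two doubly bonded oxygens, the cyclopentyl ring and the allyl chain through C1. As drawn, from left to right, this step is a [2,3] rearrangement of an allyl sulfinate to an allyl sulfone. The cyclopentyl ring has five carbons as drawn, joins S8 through one of them and bears no other substituent. On the reactant side, C5 is a methylene carbon bonded to O3, C4 bears one hydrogen, and C1 is the terminal methylene carbon of the double bond C1-C4. The new bond is C1-S8, between that terminal carbon and sulfur. The bond that is gone is C5-O3, between the chain and oxygen. C1-C4 drops to a single bond, C4-C5 rises to a double bond, and C5 becomes the terminal methylene carbon of the product. O3-S8 rises to a double bond. At the transition state, S8, O3, C5, C4 and C1 form a ring of five atoms. The two levels differ in how the energy is computed, not in the structures: the geometries are those of B3LYP-D3(BJ)/def2-SVP; electronic energies in the gas phase are used throughout; a reaction energy is the difference between the reactant and the product, each at its lowest located minimum. The reaction energy of this step is 0.7 kcal/mol at B3LYP-D3(BJ)/def2-SVP, -13.4 kcal/mol at B3LYP-D3(BJ)/def2-TZVP: the reaction energy shifts by -14.1 kcal/mol; the two levels give the reaction energy opposite signs. In this class, with 97 steps counted, the shift has its median at -14.5 kcal/mol; -15.4 kcal/mol to -13.2 kcal/mol holds eight of ten; this step is among those counted and lies inside that span. On a further step of the class, its reaction energy at B3LYP-D3(BJ)/def2-SVP less 14.5 kcal/mol stands for the one at B3LYP-D3(BJ)/def2-TZVP, allowing 1.3 kcal/mol (how far that span reaches from its median); what the margin covers is the shift's spread among the counted steps, not the error of either level. This step by the rule: 0.7 kcal/mol less 14.5 kcal/mol comes to -13.8 kcal/mol; the value computed at B3LYP-D3(BJ)/def2-TZVP is -13.4 kcal/mol; the difference, 0.4 kcal/mol, is inside the margin.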